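This case begins at the reactant end of the path, before any bond has started to change. As drawn, the step reads `COC(=O)Oc1ccc([C:3]#[N+:6][S-:1])cc1.[CH:9]#[CH:4]>>COC(=O)Oc1ccc(-[c:3]2[n:6][s:1][cH:4][cH:9]2)cc1`. The two partners enter as `COC(=O)Oc1ccc([C:3]#[N+:6][S-:1])cc1` and `[CH:9]#[CH:4]`. As drawn, from left to right, this step is a 1,3-dipolar cycloaddition of a nitrile sulfide to an alkyne.

The nitrile sulfide is a chain of three reacting atoms. C3 is joined by a triple bond to N6, which carries a formal positive charge, and N6 is joined to S1, which carries a formal negative charge. Neither N6 nor S1 bears a substituent, and S1 is a terminal atom of the chain. The one group on this chain sits on C3: a benzene ring, attached through one of its carbons. Directly across that ring stands a methyl carbonate group, bound to the ring through an oxygen atom. The carbonate therefore lies remote from the reacting atoms, with the whole benzene ring between it and C3.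

The alkyne is acetylene, the plainest member of its family. C9 and C4 are joined by a triple bond, and each bears one hydrogen atom and nothing else. As drawn, the two ends of this partner are alike, and the labels alone tell them apart.

Two bonds form in this step. C3-C9 is a new bond between the carbon of the nitrile sulfide and one alkyne carbon, and S1-C4 is a new bond between the sulfur and the other alkyne carbon. Neither of the triple bonds breaks. C3-N6 and C9-C4 both survive as bonds of the product's ring, each drawn there as a ring bond in place of a triple bond.

The product is a five-membered ring that runs through C3, N6, S1, C4 and C9 and back to C3. Its drawing carries no formal charges. In that ring, S1 stands between N6 and C4, and C3 stands between N6 and C9. C3 still bears the benzene ring with its methyl carbonate group, and C4 and C9 each keep their hydrogen atom.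

At B3LYP-D3(BJ)/def2-SVP in the gas phase: electronic energies, counted from the complex of the two partners; a bond's progress is the share made of its change in Wiberg bond order between the path's two ends. 12.8 kcal/mol up to the saddle point, -76.1 kcal/mol from end to end of the path. The saddle point has C3-C9 at 2.28 Å (bond order 0.24) and S1-C4 at 2.76 Å (bond order 0.23). At the saddle point the two forming bonds have come 19% of their way on the mean; its class, 205 steps computed alike, has a median of 18%, with eight of ten from 16% to 20%: this step lies at the upper edge of that span. Halved at the median of their reaction energies, -75.4 kcal/mol, these steps show a median of 17% at the saddle points of the more downhill half and of 19% in the other half: in this class the bonds have come less far at the saddle points of the more downhill steps; this step is of the more downhill half. Its class beside two others computed alike, in the order of their median reaction energies; each gives that median and the median of how far the bonds have come at the saddle points: this step's own class, 205 steps: -75.4 kcal/mol, 18%; 174 steps of the kind a 6 pi electrocyclic ring closure: -22.7 kcal/mol, 40%; 67 steps of the kind a [1,7]-sigmatropic hydrogen shift: -3.7 kcal/mol, 49%.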